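A: Start with the molecule as drawn, `C[N:2]([N:7]=O)[CH2:4][CH3:6]`. N2 carries three things: a methyl group, the nitroso nitrogen N7 with its oxygen, and the methylene carbon C4. C4 in turn carries the terminal methyl carbon C6.

B: And the products?

A: `[CH2:4]=[N:2]C` and `[CH3:6][N:7]=O`. To get there, C6-N7 forms, C4-C6 breaks and N2-N7 breaks. C4-N2 rises to a double bond. The reacting atoms C4, C6, N7 and N2 form a ring of four atoms at the transition state.

B: What would one anticipate from that alone?

A: The forecaster reasoned that a saturated carbon could not be strongly bound to both partners in so tight a ring. It reasoned that the methyl group would have to be largely detached from C4 before bonding to N7, so C4-C6 should change before C6-N7. The forecaster judged the nitrogen-nitrogen bond to be weak, and it thought the growing imine would offer some help. It still expected the loosening of two single bonds within one cyclic array to be costly.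

B: And the position of the saddle point, and the shape of the path?

A: The forecaster assumed that bonds made and bonds broken would roughly balance, so the transition state should be central. It expected one continuous descent past the saddle, which would mean one stage.

B: Then conventions before anything is quoted.

A: For the energies, what follows is electronic energy at B3LYP-D3(BJ)/def2-SVP in the gas phase wherever nothing else is named, with each barrier counted from the minimum at the reactant end of the path. For the bonds, the bond orders are of Wiberg's kind, in the IAO basis.

B: Where do the four atoms stand at the start of the stretch?

A: Look at the gap between the methyl carbon and the nitroso nitrogen, and at the two single bonds that are to go: at 1% of the stretch of the path in which the bonds change the electronic energy at B3LYP-D3(BJ)/def2-SVP in the gas phase is 22.7 kcal/mol above the minimum at the reactant end of the path, with C6-N7 at 2.64 Å (bond order 0.01), C4-C6 at 1.54 Å (1.02), N2-N7 at 1.44 Å (1.09).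

B: Now the top of the path. Which of the three bonds should I watch there?

A: All three, since they share the ring. In the calculation, at 55% of that stretch the energy is 83.3 kcal/mol, with C6-N7 at 2.15 Å (bond order 0.42), C4-C6 at 2.23 Å (0.37), N2-N7 at 1.91 Å (0.46).

B: Is that point the saddle itself?

A: Yes, the transition state comes at 55% of the stretch of the path in which the bonds change.

B: How do the three bonds compare there?

A: N2-N7 and C4-C6 are about equally far along at the transition state. Against the new bond, C4-C6 is further along than C6-N7 at the transition state.

B: So how high is the climb?

A: The optimised path has a barrier of 83.3 kcal/mol in electronic energy above the minimum at the reactant end of the path at B3LYP-D3(BJ)/def2-SVP in the gas phase. A single-point energy on the same geometries yields a barrier of 87.5 kcal/mol in electronic energy above the minimum at the reactant end of the path at ωB97M-V/def2-TZVP//B3LYP-D3(BJ)/def2-SVP in the gas phase.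

B: And against that height?

A: The blind forecast of 62.0 kcal/mol for the barrier in electronic energy above the minimum at the reactant end of the path at B3LYP-D3(BJ)/def2-SVP in the gas phase came out 21.3 kcal/mol too low.

B: What about the location of the saddle?

A: On that point, the blind forecast that the transition state would be central holds: judged by how far the bond changes have come, the transition state is central.

B: The sequence of carbon-carbon cleavage and carbon-nitrogen formation?

A: The forecast that C4-C6 would change before C6-N7 along the path has the numbers leaning in its favour: they put C4-C6 ahead, though not by enough on every measure for a firm call.

B: That leaves the number of stages.

A: As to the course of the path, the forecast that the path would run in one stage holds: the path runs in one stage.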